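`C[C:8]#[N+:2][CH-:7]/[C:4](C)=[N:1]/c1cccc(Cl)c1`

The reactant carries a methyl group on C8, a second methyl group on C4, one hydrogen on C7 and a chlorophenyl group on N1, with the chlorine meta to the ring carbon bonded to N1: `C[C:8]#[N+:2][CH-:7]/[C:4](C)=[N:1]/c1cccc(Cl)c1>>C[c:8]1[n:2][cH:7][c:4](C)[n:1]1-c1cccc(Cl)c1`. The step drawn here, read from left to right, is a ring closure of a C-imidoyl nitrile ylide to an imidazole. The backbone of the reactant is an open chain of five atoms, running C8, N2, C7, C4, N1. C8 is triple-bonded to N2, N2 is singly bonded to C7, C7 is singly bonded to C4, and C4 is double-bonded to N1. N2 bears the formal positive charge and C7 the formal negative charge, while C8, C4 and N1 carry no formal charge. C8 has two neighbours, N2 and its methyl carbon. N1 also has two neighbours, C4 and the aryl carbon. C8 and N1 are the two ends of the chain. One bond forms, C8-N1, and it joins these two ends. No bond breaks. Three further bonds change their order when the product is written with localised bonds: C8-N2 drops from a triple to a double bond, C4-N1 drops to a single bond, and C7-C4 rises to a double bond. The product is a neutral five-membered ring, closed by the new C8-N1 bond. N1 now has three neighbours, C8, C4 and the aryl carbon, and C8 stands in the ring between N1 and N2 with its methyl group. Electronic energies in the gas phase, barriers from the reactant at its lowest located minimum; both levels on geometries from B3LYP-D3(BJ)/def2-SVP. At B3LYP-D3(BJ)/def2-SVP this step's barrier is 1.3 kcal/mol, at B3LYP-D3(BJ)/def2-TZVP 1.7 kcal/mol: a move by +0.4 kcal/mol. In its class, 42 steps computed alike, the same change comes to +0.4 kcal/mol in the median and to between -0.1 kcal/mol and +0.7 kcal/mol in eight of ten: this step lies inside that span. The class's median move, +0.4 kcal/mol, is small: what counts on a next step of this class computed alike is the allowance: the barrier at B3LYP-D3(BJ)/def2-SVP with the median added came within 0.5 kcal/mol of the barrier at B3LYP-D3(BJ)/def2-TZVP in eight of ten or more of these steps. For this step too the sum came within the allowance: 1.7 kcal/mol, 0.0 kcal/mol from its barrier at B3LYP-D3(BJ)/def2-TZVP; with nothing added the two barriers lie 0.4 kcal/mol apart; this step is itself among the 42 steps counted.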